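`C[C:7]#[N+:1][CH2-:3].CO[C:9]#[C:6]C>>CO[C:9]1=[C:6](C)[C:7](C)=[N:1][CH2:3]1`

`C[C:7]#[N+:1][CH2-:3].CC[C:9]#[C:6]C>>CC[C:9]1=[C:6](C)[C:7](C)=[N:1][CH2:3]1`

The pair shown is made of two reactions of a single class: each time, from left to right as drawn, a 1,3-dipolar cycloaddition of a nitrile ylide to an alkyne.

One group is swapped: a methoxy group on C9 in the methoxy member, an ethyl group on C9 in the ethyl member. Each left-hand side holds two molecules. One is the nitrile ylide shared by both members, with a negatively charged methylene end C3 on positively charged N1, and N1 triply bonded to C7, which carries a methyl group. The other is an alkyne, C9 triply bonded to C6, with a methyl group on C6. Each right-hand side is a single molecule with a five-membered ring containing one nitrogen. In both members the new bonds are C7-C6 and C3-C9, and no bond breaks. The C6-C9 triple bond appears as a ring double bond, as does the carbon-nitrogen triple bond of the ylide. The swapped group stands directly on C9, an atom whose bonds change: an alkyne carbon on the left, the ring carbon bonded to C3 and C6 on the right.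

A difference of 1.0 kcal/mol or less is too close to call; above that, the lower reaction energy is the more negative or less positive one; neither the kind of energy nor the level changes: each number is an electronic reaction energy at B3LYP-D3(BJ)/def2-SVP; the structures of reactants and products were optimised once, in the gas phase, and both media use them; for both members the reaction energy is taken between the separate, relaxed molecules of the two sides, right-hand side less left-hand side.

In the gas phase the methoxy member shows a reaction energy of -100.8 kcal/mol, the ethyl member one of -90.7 kcal/mol: the methoxy member is lower in reaction energy by 10.1 kcal/mol.

In a conductor-like polarizable continuum model of acetonitrile, -101.0 kcal/mol is computed as the reaction energy of the methoxy member, -90.4 kcal/mol as that of the ethyl member, so that the methoxy member lies 10.6 kcal/mol lower.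

On paper, the ethyl member's reaction forwards and the methoxy member's backwards add up to an exchange, whose energy is the ethyl member's reaction energy less the methoxy member's.

As the medium changes, the methoxy member's reaction energy shifts by -0.2 kcal/mol, the ethyl member's by +0.3 kcal/mol; the difference reads +10.1 kcal/mol in the gas phase and +10.6 kcal/mol in the conductor-like model of acetonitrile and so changes by 0.5 kcal/mol.

Within the class (330 counted pairs from 305 reactions), one reaction energy shifts by 1.0 kcal/mol and a pair's difference by 0.3 kcal/mol (median sizes); in eight pairs out of ten the difference changes by 0.6 kcal/mol at most; a lower member can be named in the gas phase in 193 pairs: in the conductor-like model of acetonitrile the same member is lower in 177, the other in none, and the call is too close in 16; the pairs counted for the class include this pair.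

Looking ahead to the next pair of this class, take the difference in the conductor-like model of acetonitrile to be its value in the gas phase: within 0.6 kcal/mol of that value eight times out of ten; the lower member stays the lower in 177 of 193 pairs that can be ranked; for a single reaction energy the median shift is 1.0 kcal/mol: at least twice a difference's 0.3 kcal/mol; the 0.6 kcal/mol reflects how the differences scatter, not how accurate the continuum model is.

The rule, applied to this pair, misses by 0.5 kcal/mol, within the 0.6 kcal/mol allowed; the methoxy member stays the lower member, in the gas phase and in the conductor-like model of acetonitrile.

How often such an estimate holds was counted on some computed cases of the class; for further cases it may hold less often.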